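`C1C[N+:8]([O-:2])=[CH:5]C1.C/[N:1]=[CH:4]/CC(F)(F)F`

Bonds to make: C5-C4 and O2-N1, in this reaction as drawn: `C1C[N+:8]([O-:2])=[CH:5]C1.C/[N:1]=[CH:4]/CC(F)(F)F>>C[N:1]1[O:2][N:8]2CCC[C@H:5]2[C@@H:4]1CC(F)(F)F`. No bond is drawn as breaking outright. C5-N8 and C4-N1 each drop to a single bond. O2-N8 is drawn single on both sides.

Notes to self on the left side. The ring reactant is `C1C[N+:8]([O-:2])=[CH:5]C1`, a five-membered ring. N8 stands in that ring with a formal plus charge, carries O2 with a formal minus charge, and has a double bond to C5, a ring carbon with one hydrogen. The open-chain reactant is `C/[N:1]=[CH:4]/CC(F)(F)F`. N1 carries a methyl group and has a double bond to C4. C4 has one hydrogen and a methylene group, and that methylene carries the trifluoromethyl group.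

On the right side, `C[N:1]1[O:2][N:8]2CCC[C@H:5]2[C@@H:4]1CC(F)(F)F` keeps the original ring and adds a new five-membered ring, running N1, O2, N8, C5, C4 and back to N1. Three atoms of the new ring come from the ring reactant, O2, N8 and C5, and two come from the open chain, C4 and N1. The two rings share C5-N8. The formal charges on N8 and O2 are gone as drawn. The path worked through here is endo: the methyl group on N1 points to the side of N8, the dipole's middle atom.

As drawn, from left to right, this step is a 1,3-dipolar cycloaddition of a nitrone to an imine. This way round is one of two ways in which these two partners could add; calculation alone does not settle which way such partners take in an experiment.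

Now the numbers, taken along the path from the reactant end. Convention for the energies: unless something else is named, barriers are counted from the complex of the two partners and given in electronic energy, in the gas phase, at B3LYP-D3(BJ)/def2-SVP. For the bonds, charges are IAO charges and bond orders are Wiberg bond orders in the IAO basis.

The two pairs of atoms to watch are C5 with C4 and O2 with N1: once 2% of the stretch of the path in which the bonds change lies behind, the electronic energy at B3LYP-D3(BJ)/def2-SVP in the gas phase has come to 13.5 kcal/mol above the complex of the two partners; C5-C4 measures 2.55 Å (bond order 0.06), O2-N1 measures 2.62 Å (0.04). Then C5-C4 and O2-N1 once more: once 50% of that stretch lies behind, the energy has come to 28.5 kcal/mol; C5-C4 measures 1.96 Å (bond order 0.47), O2-N1 measures 2.21 Å (0.29).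

Where does the transition state lie? 56% of the stretch of the path in which the bonds change lies before the transition state. How high is it? The climb comes out as a barrier of 29.1 kcal/mol at B3LYP-D3(BJ)/def2-SVP in the gas phase, in electronic energy, above the complex of the two partners. Right beside that stands a barrier of 32.8 kcal/mol at ωB97M-V/def2-TZVP//B3LYP-D3(BJ)/def2-SVP in the gas phase, in electronic energy, above the complex of the two partners.

How far have the forming bonds come at that point, going by bond order? At the transition state the two forming bonds stand, on average, at 49% of their change in bond order; under 40% counts as early and over 60% as late, so it is central; the per cent of the stretch measures something else, the place on the way. The path runs in one stage.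

At 50% of the stretch of the path in which the bonds change, the path is not yet at its end: the energy there lies 13.7 kcal/mol above the minimum at the product end of the path. For the whole step the calculation gives a 14.8 kcal/mol reaction energy at B3LYP-D3(BJ)/def2-SVP in the gas phase, in electronic energy, between the minima at the two ends of the path.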